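At the reactant end of the path, before any bond has started to change, a four-membered carbocycle carries a methyl group and an aromatic ring on one and the same carbon. The reaction as drawn is `C[C@:9]1(c2ccc([N+](=O)[O-])cc2)[CH:4]=[CH:2][CH2:5]1>>C/[C:9](c1ccc([N+](=O)[O-])cc1)=[CH:4]/[CH:2]=[CH2:5]`. As drawn, from left to right, this step is an electrocyclic ring opening of a cyclobutene. The four ring atoms of the reactant are C9, C4, C2 and C5, joined in that order and closed by the bond from C5 back to C9. C4 and C2 share the one double bond of the ring, and each carries one hydrogen. C5 is a methylene carbon, bonded to C2 and C9 and bearing two hydrogens. C9 carries no hydrogen: its four neighbours are C4, C5, a methyl carbon and a carbon of the benzene ring. These are four different groups, so C9 is a stereocentre, drawn with one configuration. The step breaks C9-C5. No new bond appears between atoms that were apart, and the other three ring bonds change their order. C9-C4 rises to a double bond. C2-C5 rises to a double bond. C4-C2 drops to a single bond. The four-membered ring is then gone, and the same four carbons make an open chain in the sequence C9, C4, C2, C5, with a double bond at each end: the product is the diene `[CH2:5]=[CH:2]/[CH:4]=[C:9](/C)c1ccc([N+](=O)[O-])cc1`. No atom enters or leaves, so reactant and product are isomers, and every hydrogen stays on its carbon. In the product C5 is a terminal methylene group, and C4 and C2 are the inner carbons with one hydrogen each. The methyl group and the aromatic ring stay on C9 through the whole step, so both stand directly on one end of the breaking bond. C5, the other end of that bond, bears hydrogens alone. The nitro group stands on the aromatic ring, on the carbon opposite the link to C9, in the para position. C9 in the product has three neighbours, C4 among them, and its stereocentre is gone.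
A bond's progress is the share made of its change in Wiberg bond order from end to end of the path; the energies, electronic, in the gas phase, at B3LYP-D3(BJ)/def2-SVP, count from the minimum at the reactant end of the path. This step's barrier is 31.9 kcal/mol and its reaction energy -11.3 kcal/mol. At the saddle point C9-C5 measures 2.19 Å (bond order 0.54). 48%: so far the breaking bond has come at the saddle point; over 210 steps of the class, computed alike, the median is 45%, and the middle eight tenths run from 41% to 49%: this step lies at the upper edge of that span, within a point of its end. Of these steps the half with a reaction energy of -9.5 kcal/mol or under has its saddle points at a median of 46%, the other half at 43%: 3 points apart, the more downhill half the further along, but step by step no tie bears it out (a correlation of +0.08 between reaction energy and progress): in this class the two halves do not part clearly; this step is of the more downhill half. Three classes, computed alike and ordered by their median reaction energies, each with that median and, behind it, the median of how far the bonds have come at its saddle points: 120 steps of the kind a 1,3-dipolar cycloaddition of an azomethine imine to an alkene: -37.5 kcal/mol, 31%; 32 steps of the kind a cycloreversion of a primary ozonide to a carbonyl oxide and a carbonyl compound: -10.1 kcal/mol, 54%; this step's own class, 210 steps: -9.5 kcal/mol, 45%. A next step of this step's class has 4 points to allow for around the class's median: eight of ten or more of its steps keep within that.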